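Which bonds change when the diazo compound `[N-:4]=[N+:9]=[CH:2]c1ccccc1` meets the alkyne `[CH:6]#[C:8]C(F)(F)F`, and what barrier does that step have?

On the diazo compound, a phenyl ring and a hydrogen sit on C2. Its neighbour N9 carries the formal plus charge, and N4, at the end of the chain, carries the formal minus charge. On the alkyne, a trifluoromethyl group sits on C8 and a hydrogen sits on the terminal carbon C6. The reaction as drawn is `c1ccc([CH:2]=[N+:9]=[N-:4])cc1.FC(F)(F)[C:8]#[CH:6]>>FC(F)(F)[C:8]1=[CH:6][N:4]=[N:9][C@@H:2]1c1ccccc1`. As drawn, from left to right, this step is a 1,3-dipolar cycloaddition of a diazo compound to an alkyne.

Two bonds form. C2-C8 joins the carbon bearing the phenyl ring to the alkyne carbon bearing the trifluoromethyl group, and N4-C6 joins the terminal nitrogen to the alkyne carbon bearing the hydrogen. C2-N9 drops to a single bond. The triple bond C8-C6 of the alkyne stands as a double bond in the product. N4 and N9 carry no formal charge in the product, which is a five-membered ring of C2, C8, C6, N4 and N9, with the two nitrogen atoms adjacent. In this ring, C2 has four different partners, namely the phenyl ring, a hydrogen, N9 and C8, and it is drawn as a stereocentre of one defined configuration.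

All barriers rest on electronic energies from B3LYP-D3(BJ)/def2-SVP; as its zero a barrier has the separated molecules; every structure stays as optimised in the gas phase; a solvent model changes the energy alone. This step's barrier stands at 7.6 kcal/mol in a conductor-like polarizable continuum model of acetonitrile and at 7.1 kcal/mol in the SMD (solvation model based on density) continuum model of acetonitrile; the shift with the change of model is -0.5 kcal/mol. Taking the 520 counted steps of the class together, the median shift of the barrier is -0.8 kcal/mol; eight of ten lie between -1.3 kcal/mol and -0.2 kcal/mol; this step belongs to those counted and lies within that span. Should a further step of the class come up, take 0.8 kcal/mol off its barrier in the conductor-like model of acetonitrile to estimate the one in the SMD model of acetonitrile; the margin on that is 0.6 kcal/mol, the span's greatest distance from the median; the margin takes up the spread of the shift: how near a continuum model comes to a real solvent is another matter; the margin of this class is larger than half of its median shift (0.6 kcal/mol against 0.8 kcal/mol): in eight of ten counted steps the barrier shifts the same way, by -1.3 kcal/mol at one end and -0.2 kcal/mol at the other. Worked through for this step, 7.6 kcal/mol less 0.8 kcal/mol equals 6.8 kcal/mol; the barrier computed in the SMD model of acetonitrile is 7.1 kcal/mol; the gap, 0.3 kcal/mol, lies inside the margin; the barrier in the conductor-like model of acetonitrile, left as it is, lies 0.5 kcal/mol from the value computed in the SMD model of acetonitrile.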